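The reaction `O=[C:2](CO)[C:5]#[N:4]>>O=[C:2](CO)[N+:4]#[C-:5]` centres on a carbonyl carbon, C2, which carries a hydroxymethyl group on one side and a cyano group, attached through C5, on the other. What changes in this step is this: a carbon-nitrogen bond forms and a carbon-carbon bond breaks; the class of this step holds steps that start from one molecule, taken from two public data sets and computed anew, that share one pattern of such changes with it. The class takes in which changing bonds share an atom and leaves out all else in a structure; in size the members go up to 10 non-hydrogen atoms. The reactant is an acyl cyanide. C2 is doubly bonded to its oxygen and singly bonded to the methylene carbon of the hydroxymethyl group, whose hydroxyl oxygen lies two bonds from C2. C5 has C2 as its only neighbour besides N4, to which it is triply bonded, and N4 is the terminal atom of the chain; neither atom carries a hydrogen or a formal charge. The new bond C2-N4 joins the carbonyl carbon to an atom it is not bonded to in the reactant, and C2-C5 breaks in the same step. At the saddle point the reacting atoms C2, C5 and N4 form a ring of three atoms. The product, an acyl isocyanide and an isomer of the reactant, has N4 on C2, with a formal positive charge on N4, and C5 as the terminal atom, bonded to N4 alone and bearing a formal negative charge. Measured from the minimum at the reactant end of the path, the two barriers share one level, B3LYP-D3(BJ)/def2-SVP in the gas phase, which also gave geometries and harmonic frequencies; in this class one molecule passes through the saddle point. Zero-point energy is what a molecule's vibrations keep at absolute zero; a barrier takes in its change from starting point to saddle point. In electronic energy the barrier is 46.1 kcal/mol, with zero-point energy 44.7 kcal/mol: this step's correction comes to -1.4 kcal/mol. 250 of this class's steps give a median correction of -2.1 kcal/mol; their middle four fifths span -3.1 kcal/mol to -1.7 kcal/mol; the step told here lies over that range. A margin of 1.0 kcal/mol around the electronic barrier less 2.1 kcal/mol took in at least four in five of these steps: keep it for a further step. Here: 46.1 kcal/mol less 2.1 kcal/mol leaves 44.0 kcal/mol, against 44.7 kcal/mol computed: 0.7 kcal/mol apart, inside the margin; the margin is the longer of that range's two sides from the median, so a step beyond the end nearer the median can still lie inside it.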